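`C[Se@:7](=[O:1])[CH2:5][CH2:6]c1c(F)c(F)c(F)c(F)c1F`

A: Se7 carries a methyl group and the oxygen O1, and it is bonded to the methylene carbon C5. The neighbouring carbon C6 bears the hydrogen H6 and a pentafluorophenyl ring. The step as drawn is `C[Se@:7](=[O:1])[CH2:5][CH2:6]c1c(F)c(F)c(F)c(F)c1F>>C[Se:7][OH:1].Fc1c(F)c(F)c([CH:6]=[CH2:5])c(F)c1F`.

B: Which bonds change?

A: H6-O1 forms, while H6-C6 and C5-Se7 break. C6-C5 rises to a double bond, and Se7-O1 drops to a single bond. The reacting atoms form a ring of five atoms at the transition state.

A: As drawn, from left to right, this step is a selenoxide syn elimination.

B: What would one expect for the barrier from these groups?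

A: The forecaster reasoned that the pentafluorophenyl ring would make H6 more acidic and steady the negative charge developing at C6. It thought the fluorines would reduce conjugation with the ring somewhat, but that the net effect would still be a lowered barrier. The barrier was thought to come mainly from partial charge separation.

B: And the energy of the products?

A: The forecaster reasoned that a weak C5-Se7 bond and H6-C6 would be traded for a strong H6-O1 bond and a double bond conjugated with the ring. It concluded that the step would be exothermic.

B: Now the calculation. How high is the saddle point?

A: Unless something else is named, an energy here is an electronic energy at ωB97M-V/def2-TZVP on geometries from B3LYP-D3(BJ)/def2-SVP in the gas phase and a barrier is counted from the reactant at its lowest located minimum. The step faces a barrier of 21.9 kcal/mol at ωB97M-V/def2-TZVP//B3LYP-D3(BJ)/def2-SVP in the gas phase, in electronic energy, above the reactant at its lowest located minimum. The blind forecast of 17.0 kcal/mol for the barrier in electronic energy above the reactant at its lowest located minimum at ωB97M-V/def2-TZVP//B3LYP-D3(BJ)/def2-SVP in the gas phase turned out 4.9 kcal/mol too low.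

B: Is there another place to start the count?

A: There is: the end of the path itself, which gives a barrier of 19.4 kcal/mol at ωB97M-V/def2-TZVP//B3LYP-D3(BJ)/def2-SVP in the gas phase, in electronic energy, above the minimum at the reactant end of the path.

B: Same geometries, other functionals and basis sets?

A: The barrier in electronic energy above the reactant at its lowest located minimum in the gas phase, always with the saddle point and the minima on both sides as optimised at B3LYP-D3(BJ)/def2-SVP, comes to 14.6 kcal/mol at B3LYP-D3(BJ)/def2-SVP, 18.9 kcal/mol at M06-2X/6-31G(d), 15.4 kcal/mol at PBE0-D3(BJ)/def2-SVP, 19.1 kcal/mol at PBE0-D3(BJ)/def2-TZVP and 21.9 kcal/mol at ωB97M-V/def2-TZVP.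

B: Set against the level that made the geometries?

A: In electronic energy in the gas phase, the change from B3LYP-D3(BJ)/def2-SVP to M06-2X/6-31G(d)//B3LYP-D3(BJ)/def2-SVP raises the barrier, counted from the reactant at its lowest located minimum, by 4.3 kcal/mol. Next, in electronic energy in the gas phase, the change from B3LYP-D3(BJ)/def2-SVP to PBE0-D3(BJ)/def2-SVP//B3LYP-D3(BJ)/def2-SVP moves the barrier, counted from the reactant at its lowest located minimum, by 0.8 kcal/mol: the two values count as about the same. Last of the three, in electronic energy in the gas phase, the change from B3LYP-D3(BJ)/def2-SVP to PBE0-D3(BJ)/def2-TZVP//B3LYP-D3(BJ)/def2-SVP raises the barrier, counted from the reactant at its lowest located minimum, by 4.5 kcal/mol.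

B: And a continuum around the molecule?

A: Two models appear for each of two media. At B3LYP-D3(BJ)/def2-SVP, in electronic energy, a conductor-like polarizable continuum model of acetonitrile in place of the gas phase raises the barrier, counted from the reactant at its lowest located minimum, by 3.1 kcal/mol. With the second model, at B3LYP-D3(BJ)/def2-SVP, in electronic energy, the SMD (solvation model based on density) continuum model of acetonitrile in place of the gas phase raises the barrier, counted from the reactant at its lowest located minimum, by 2.5 kcal/mol.

B: And the other medium?

A: Again there are two entries. At B3LYP-D3(BJ)/def2-SVP, in electronic energy, a conductor-like polarizable continuum model of toluene in place of the gas phase raises the barrier, counted from the reactant at its lowest located minimum, by 1.6 kcal/mol. Beside that, at B3LYP-D3(BJ)/def2-SVP, in electronic energy, the SMD (solvation model based on density) continuum model of toluene in place of the gas phase moves the barrier, counted from the reactant at its lowest located minimum, by 1.0 kcal/mol: the two values count as about the same.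

B: Where does the step lead?

A: The path ends with a -5.4 kcal/mol reaction energy at ωB97M-V/def2-TZVP//B3LYP-D3(BJ)/def2-SVP in the gas phase, in electronic energy, between the minima at the two ends of the path. The geometry's own level has a -9.0 kcal/mol reaction energy at B3LYP-D3(BJ)/def2-SVP in the gas phase, in electronic energy, between the minima at the two ends of the path.

B: And once the two products stand apart?

A: The calculation has a 2.2 kcal/mol reaction energy at ωB97M-V/def2-TZVP//B3LYP-D3(BJ)/def2-SVP in the gas phase, in electronic energy, between the separate, relaxed molecules of the two sides. The blind forecast of -10.0 kcal/mol for the reaction energy in electronic energy between the separate, relaxed molecules of the two sides at ωB97M-V/def2-TZVP//B3LYP-D3(BJ)/def2-SVP in the gas phase turned out 12.2 kcal/mol too low.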